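How far does the barrier of this ring closure move between two kinds of calculation, and does the step go with the others of its class?

Read the groups off the drawing first, `C[c:9]1[nH][c:6](O)[cH:3][c:7]1O>>C[C@@:9]12N[C@:6]1(O)[CH:3]=[C:7]2O`: a methyl group sits on C9, a hydroxyl group on C6, another hydroxyl group on C7 and a lone hydrogen on C3, while the ring nitrogen, which bears a hydrogen, stands between C9 and C6. In this step, as in every member of its class, a carbon-carbon bond forms, an aromatic carbon-carbon bond becomes a double bond, two aromatic carbon-carbon bonds become single bonds and two aromatic carbon-nitrogen bonds become single bonds; the members are steps that start from one molecule, all from two public data sets and recomputed here. Of a structure only the changing bonds, and which of them have an atom in common, decide on membership; 9 non-hydrogen atoms is the largest member's size.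

The reactant is one molecule with a five-membered aromatic ring, which runs through C9, the nitrogen, C6, C3 and C7 and back to C9. One bond forms in this step: C6-C9, which joins the two carbons next to the nitrogen. C6-C3 drops to a single bond, C7-C9 drops to a single bond, and C7-C3 rises to a double bond. The product has a three-membered ring of C9, C6 and the nitrogen and a four-membered ring of C9, C6, C3 and C7, and the two rings share C6-C9. C9 and C6 are now saturated carbons, the first bearing the methyl group and the second a hydroxyl group, and C3 and C7 are the ends of the new double bond, with a hydroxyl group on C7.

Barriers from the minimum at the reactant end of the path, in electronic energy, in the gas phase, on geometries optimised at B3LYP-D3(BJ)/def2-SVP. The barrier of this step: 84.8 kcal/mol at B3LYP-D3(BJ)/def2-SVP; 81.6 kcal/mol at ωB97M-V/def2-TZVP; the move, -3.2 kcal/mol. In its class, 60 steps computed alike, the same change comes to -2.7 kcal/mol in the median and to between -3.5 kcal/mol and -1.8 kcal/mol in eight of ten: this step lies inside that span. For a next step of this class computed alike, add the class's median to its barrier at B3LYP-D3(BJ)/def2-SVP and allow 0.9 kcal/mol either way for the barrier at ωB97M-V/def2-TZVP: it held in eight of ten or more of these steps. Taken as it is, this step's barrier at B3LYP-D3(BJ)/def2-SVP misses the one at ωB97M-V/def2-TZVP by 3.2 kcal/mol; once the median is added the distance is 0.5 kcal/mol (the sum: 82.1 kcal/mol): within the allowance. The 60 steps counted include this step.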